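In `C1COC([C:2]([O:3][CH2:6][C:1]#[CH:5])=[CH2:8])O1>>C1COC([C:2](=[O:3])[CH2:8][CH:5]=[C:1]=[CH2:6])O1`, the labelled oxygen O3 links two carbons, C2 and C6. C2 carries a methylene end, C8, joined to it by a double bond, and also a ring substituent. That substituent is a five-membered ring holding two oxygen atoms. C6 is a methylene group bound to C1, and C1 is triply bonded to C5, the terminal alkyne carbon with its hydrogen. The step drawn here, read from left to right, is a propargyl Claisen-type [3,3]-sigmatropic rearrangement to an allene. As drawn, the new bond C8-C5 forms and O3-C6 breaks. C2-O3 rises to a double bond, C8-C2 drops to a single bond, C6-C1 gains double-bond character, and the triple bond C1-C5 becomes a double bond. At the transition state the reacting atoms form a ring of six atoms.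

How high is this saddle point? Which kind of energy is meant when one speaks of its barrier, and from which zero is it counted? The level is ωB97M-V/def2-TZVP//B3LYP-D3(BJ)/def2-SVP in the gas phase and the energies are given in electronic energy, unless something else is named; a barrier is counted from the reactant at its lowest located minimum. On that footing the step has a barrier of 30.0 kcal/mol in electronic energy above the reactant at its lowest located minimum at ωB97M-V/def2-TZVP//B3LYP-D3(BJ)/def2-SVP in the gas phase.

Zero-point energy is the vibrational energy that a molecule keeps even in its lowest vibrational state. With this term included, the saddle point stands at a barrier of 28.5 kcal/mol in electronic energy with zero-point energy above the reactant at its lowest located minimum at ωB97M-V/def2-TZVP//B3LYP-D3(BJ)/def2-SVP in the gas phase. Going from electronic energy to electronic energy with zero-point energy at B3LYP-D3(BJ)/def2-SVP in the gas phase lowers the barrier, counted from the reactant at its lowest located minimum, by 1.5 kcal/mol. Enthalpy is the next kind of energy, and here the step has a barrier of 28.0 kcal/mol in enthalpy above the reactant at its lowest located minimum at ωB97M-V/def2-TZVP//B3LYP-D3(BJ)/def2-SVP in the gas phase. Going from electronic energy to enthalpy at B3LYP-D3(BJ)/def2-SVP in the gas phase lowers the barrier, counted from the reactant at its lowest located minimum, by 2.0 kcal/mol. The harmonic treatment of free energy brings a barrier of 29.8 kcal/mol in free energy (harmonic, 1 atm) above the reactant at its lowest located minimum at ωB97M-V/def2-TZVP//B3LYP-D3(BJ)/def2-SVP in the gas phase. Going from electronic energy to free energy (harmonic, 1 atm) at B3LYP-D3(BJ)/def2-SVP in the gas phase moves the barrier, counted from the reactant at its lowest located minimum, by 0.2 kcal/mol, which counts as about the same. A change of standard state gives a barrier of 29.8 kcal/mol in free energy (harmonic, 1 M) above the reactant at its lowest located minimum at ωB97M-V/def2-TZVP//B3LYP-D3(BJ)/def2-SVP in the gas phase. Treating the low modes after Grimme, the calculation arrives at a barrier of 29.4 kcal/mol in free energy (low modes after Grimme, 1 atm) above the reactant at its lowest located minimum at ωB97M-V/def2-TZVP//B3LYP-D3(BJ)/def2-SVP in the gas phase. Going from electronic energy to free energy (low modes after Grimme, 1 atm) at B3LYP-D3(BJ)/def2-SVP in the gas phase moves the barrier, counted from the reactant at its lowest located minimum, by 0.6 kcal/mol, which counts as about the same. With the standard state changed once again, the step has a barrier of 29.4 kcal/mol in free energy (low modes after Grimme, 1 M) above the reactant at its lowest located minimum at ωB97M-V/def2-TZVP//B3LYP-D3(BJ)/def2-SVP in the gas phase.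

From where is the count made? The barriers so far start from the reactant at its lowest located minimum. The minimum at the reactant end of the path is a starting point of its own, and the count from it gives a barrier of 27.6 kcal/mol in electronic energy above the minimum at the reactant end of the path at ωB97M-V/def2-TZVP//B3LYP-D3(BJ)/def2-SVP in the gas phase.

Where does the step lead? The step shows a reaction energy of -26.3 kcal/mol in electronic energy between the minima at the two ends of the path at B3LYP-D3(BJ)/def2-SVP in the gas phase. The step has a reaction energy of -24.4 kcal/mol in electronic energy between the minima at the two ends of the path at ωB97M-V/def2-TZVP//B3LYP-D3(BJ)/def2-SVP in the gas phase.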